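The nitrone `C/[CH:5]=[N+:9](/C)[O-:2]` carries a methyl group on C5 and a methyl group on N9, and its oxygen O2 bears the formal negative charge. The alkene `COC(=O)C[C:7](C)=[CH2:4]` has a bare methylene end, C4, and a substituted carbon, C7, that bears a methyl group and a methylene group linked to the ester group. Two bonds form in each path, and the double bonds C5-N9 and C4-C7 each drop to a single bond. The paths part over which end of the nitrone reaches which end of the alkene. One pairing, drawn for the exo substituted carbon at oxygen path as `C/[CH:5]=[N+:9](/C)[O-:2].COC(=O)C[C:7](C)=[CH2:4]>>COC(=O)C[C@@:7]1(C)[O:2][N:9](C)[C@H:5](C)[CH2:4]1`, makes C5-C4 and O2-C7, and the endo substituted carbon at oxygen path makes the same two bonds. The other pairing, drawn for the exo substituted carbon at carbon path as `C/[CH:5]=[N+:9](/C)[O-:2].COC(=O)C[C:7](C)=[CH2:4]>>COC(=O)C[C@:7]1(C)[C@@H:5](C)[N:9](C)[O:2][CH2:4]1`, makes C5-C7 and O2-C4, and the endo substituted carbon at carbon path shares them. Each product holds a ring of five atoms: O2, N9, C5, C4 and C7. The two products of a pairing differ in the configuration drawn at C7.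

The forecaster reasoned that an ester group one carbon removed from the double bond could not activate the alkene. It thought that C7 would act like the substituted end of a simple alkene and would accept the nitrone oxygen rather than the nitrone carbon. It argued that a bond from C5 to C7 would join a methyl-bearing carbon to a future quaternary carbon, and that this should raise the barrier. The forecaster reasoned that a bond from O2 to C7 would avoid this because oxygen would bring no substituents. Both paths with the substituted carbon at oxygen were expected to lie below both paths with the substituted carbon at carbon. Within each pairing the exo path was expected to lie below the endo path, since the unconjugated chain should offer the endo approach no attraction. The endo substituted carbon at carbon path should then have the highest barrier of the four.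

The level is ωB97M-V/def2-TZVP//B3LYP-D3(BJ)/def2-SVP in the gas phase, the energies are given in electronic energy and a barrier is counted from the separated molecules, unless something else is named. The blind forecast that the barriers would rise in the order the exo substituted carbon at oxygen path, the endo substituted carbon at oxygen path, the exo substituted carbon at carbon path and the endo substituted carbon at carbon path holds: in rising order of the barrier in electronic energy above the separated molecules at ωB97M-V/def2-TZVP//B3LYP-D3(BJ)/def2-SVP in the gas phase: the exo substituted carbon at oxygen path, 12.6 kcal/mol; the endo substituted carbon at oxygen path, 13.7 kcal/mol; the exo substituted carbon at carbon path, 19.1 kcal/mol; the endo substituted carbon at carbon path, 20.7 kcal/mol.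

Between the two paths that make O2-C7, the barrier in electronic energy above the separated molecules at ωB97M-V/def2-TZVP//B3LYP-D3(BJ)/def2-SVP in the gas phase of the exo substituted carbon at oxygen path lies 1.1 kcal/mol below that of the endo substituted carbon at oxygen path. The exo substituted carbon at oxygen path is favoured over the endo substituted carbon at oxygen path, of the paths computed. Between the two exo paths, the barrier in electronic energy above the separated molecules at ωB97M-V/def2-TZVP//B3LYP-D3(BJ)/def2-SVP in the gas phase of the exo substituted carbon at oxygen path lies 6.5 kcal/mol below that of the exo substituted carbon at carbon path. Across all four, the calculation finds a range of 8.1 kcal/mol between the lowest and the highest value of the barrier in electronic energy above the separated molecules at ωB97M-V/def2-TZVP//B3LYP-D3(BJ)/def2-SVP in the gas phase in the series.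

How far have the forming bonds come at each transition state? For this question, by bond order is meant the Wiberg bond order in the IAO basis, at B3LYP-D3(BJ)/def2-SVP. In the pairing that makes C5-C4 and O2-C7, C5-C4 has made 44% of its change in bond order at the transition state of the exo substituted carbon at oxygen path, and O2-C7 has made 33% of its change in bond order. For its endo counterpart, C5-C4 has made 44% of its change in bond order at the transition state of the endo substituted carbon at oxygen path, and O2-C7 has made 34% of its change in bond order. Read as points on the path, the transition state of the exo substituted carbon at oxygen path is early, and the transition state of the endo substituted carbon at oxygen path is early. The other pairing makes C5-C7 and O2-C4. On its exo path, the two forming bonds have made 42% of their change in bond order on average at the transition state of the exo substituted carbon at carbon path, and at the transition state of the exo substituted carbon at carbon path, O2-C4 and C5-C7 are about equally far along. The transition state of the exo substituted carbon at carbon path is central. On its endo path, the two forming bonds have made 41% of their change in bond order on average at the transition state of the endo substituted carbon at carbon path, and O2-C4 and C5-C7 are about equally far along at the transition state of the endo substituted carbon at carbon path. The transition state of the endo substituted carbon at carbon path is central. The balance of the two new bonds at each saddle point has its own measure. In rising order of the synchronicity at the transition state: the endo substituted carbon at oxygen path, 0.86, and the exo substituted carbon at oxygen path, 0.86, about the same; the exo substituted carbon at carbon path, 0.98, and the endo substituted carbon at carbon path, 0.99, about the same.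

The last question concerns the two sides of the reaction. In rising order of the reaction energy in electronic energy between the separate, relaxed molecules of the two sides at ωB97M-V/def2-TZVP//B3LYP-D3(BJ)/def2-SVP in the gas phase: the endo substituted carbon at oxygen path, -37.8 kcal/mol; the exo substituted carbon at oxygen path, -35.4 kcal/mol; the endo substituted carbon at carbon path, -30.2 kcal/mol, and the exo substituted carbon at carbon path, -29.7 kcal/mol, about the same. Does the reaction energy go along with the barrier here? Among the four paths, in four of the five pairs that differ in both, the lower barrier in electronic energy above the separated molecules at ωB97M-V/def2-TZVP//B3LYP-D3(BJ)/def2-SVP in the gas phase goes with the lower reaction energy between the separate, relaxed molecules of the two sides, in the other one with the higher; in one further pair the barrier differs though the reaction energy does not.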